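At the reactant end of the path every bond stands as drawn on the left of the reaction `FC(F)[CH2:6][OH:9].Fc1cccc([CH:2]=[O:7])c1>>FC(F)[CH:6]=[O:9].Fc1cccc([CH2:2][OH:7])c1`. The step drawn here, read from left to right, is an uncatalysed transfer of two hydrogens from an alcohol to a carbonyl group. One partner, `[OH:9][CH2:6]C(F)F`, is a two-carbon alcohol: C6 carries O9 and H6 and is joined to a carbon with two fluorines, and O9 carries H9. The other, `[O:7]=[CH:2]c1cccc(F)c1`, is an aldehyde: C2 is attached to a benzene ring and double-bonded to O7, and the ring carries a fluorine meta to C2.

Comparing the two sides of the arrow, H6 passes from C6 to C2, and H9 passes from O9 to O7. H6-C2 forms and H9-O7 forms; H6-C6 breaks and O9-H9 breaks. C6-O9 rises to a double bond and C2-O7 drops to a single bond. On the right of the arrow, C6 bears a double bond to O9 in `[O:9]=[CH:6]C(F)F`, and C2 bears O7 and the former H6 in `[OH:7][CH2:2]c1cccc(F)c1`, with the former H9 on O7. No bond to the ring or to any fluorine forms or breaks as drawn. The drawing leaves open how these changes are spaced along the path and what they cost.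

Here the level is B3LYP-D3(BJ)/def2-SVP in the gas phase, energies are told in electronic energy and a barrier is measured from the complex of the two partners, save where something else is named. The bond orders are of Wiberg's kind, in the IAO basis.

The atoms to look at along the path are H6, between C6 and C2, and H9, between O9 and O7. For these four bonds, the point at 6% of the stretch of the path in which the bonds change has an electronic energy at B3LYP-D3(BJ)/def2-SVP in the gas phase of 14.8 kcal/mol above the complex of the two partners, with 1.83 Å for H6-C2 (bond order 0.06), 1.60 Å for H9-O7 (0.12), 1.10 Å for H6-C6 (0.87), 0.98 Å for O9-H9 (0.75).

Where does the transition state lie? The transition state lies at 49% of the stretch of the path in which the bonds change. The climb to this saddle point comes to a 36.0 kcal/mol barrier in electronic energy above the complex of the two partners at B3LYP-D3(BJ)/def2-SVP in the gas phase. Set right beside that number stands a 40.0 kcal/mol barrier in electronic energy above the complex of the two partners at ωB97M-V/def2-TZVP//B3LYP-D3(BJ)/def2-SVP in the gas phase.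

How far have the four bonds changed at this saddle point? The four forming and breaking bonds have made 54% of their change in bond order at the transition state, on average: by that measure (under 40% early, over 60% late) it is central; where it lies on the way, in per cent of the stretch, is another measure.

Do H9-O7 and H6-C2 change together, or one after the other? Along the path H9-O7 and H6-C2 change together.

And how do the two bonds at each migrating hydrogen stand to one another at the transition state? At the transition state, H9-O7 and O9-H9 are about equally far along, and H6-C6 and H6-C2 are about equally far along at the transition state. The path has a single stage.

Past the saddle point, H6 and H9 are the atoms to read again. For the same four bonds, the point at 51% of the stretch of the path in which the bonds change has an electronic energy at B3LYP-D3(BJ)/def2-SVP in the gas phase of 35.9 kcal/mol above the complex of the two partners, with 1.32 Å for H6-C2 (bond order 0.49), 1.09 Å for H9-O7 (0.56), 1.36 Å for H6-C6 (0.42), 1.32 Å for O9-H9 (0.31).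

The path goes on beyond the point at 51% of that stretch: the energy there is still 23.5 kcal/mol above the minimum at the product end of the path. The calculation gives a reaction energy of 12.4 kcal/mol in electronic energy between the minima at the two ends of the path at B3LYP-D3(BJ)/def2-SVP in the gas phase.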